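`CC(C)[C@H]1[C@H]([N+](=O)[O-])[C@H:5]2[N:6]=[N:7][C@@H:4]1[CH:8]=[N:9]2`

A: Start with what sits on the reacting atoms. C4 bears one hydrogen and is bonded to N7, to C8 and to the ring carbon that carries the isopropyl group. C5 bears one hydrogen and is bonded to N6, to N9 and to the ring carbon that carries the nitro group. Here is the whole step, as drawn: `CC(C)[C@H]1[C@H]([N+](=O)[O-])[C@H:5]2[N:6]=[N:7][C@@H:4]1[CH:8]=[N:9]2>>CC(C)[C@H]1[C@H]([N+](=O)[O-])[CH:5]=[N:9][CH:8]=[CH:4]1.[N:7]#[N:6]`.

B: So the nitro group and the isopropyl group sit on neighbours of the two reacting carbons, and those two neighbours are bonded to each other. C4 and C5 are joined by three bridges of two atoms each. What leaves?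

A: As drawn, from left to right, this step is a retro-Diels-Alder loss of dinitrogen from the bridged adduct of an azine and an alkene or allene.

B: Which bonds change in the drawing?

A: C4-N7 breaks and N6-C5 breaks, and the N7-N6 unit leaves as `N#N`. C4-C8 rises to a double bond, C5-N9 rises to a double bond, and N9-C8 drops to a single bond. What remains is `CC(C)[C@@H]1C=CN=C[C@H]1[N+](=O)[O-]`, a six-membered ring holding one nitrogen, with the nitro and isopropyl groups still in place.

B: Then the open questions. How high is the saddle point between these two ends? Is "the barrier" one number for it, or does the number move when the same geometries are taken to another level? And where does the step end in energy?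

A: Take them in turn, with the terms fixed. Here the level is ωB97M-V/def2-TZVP//B3LYP-D3(BJ)/def2-SVP in the gas phase, energies are told in electronic energy and a barrier is measured from the reactant at its lowest located minimum, save where something else is named. For this saddle point the calculation arrives at a barrier of 11.0 kcal/mol at ωB97M-V/def2-TZVP//B3LYP-D3(BJ)/def2-SVP in the gas phase, in electronic energy, above the reactant at its lowest located minimum.

B: Same geometries, other levels: what comes out?

A: With the saddle point and the minima on both sides kept as optimised at B3LYP-D3(BJ)/def2-SVP, the barrier in electronic energy above the reactant at its lowest located minimum in the gas phase comes to 7.5 kcal/mol at B3LYP-D3(BJ)/def2-SVP, 10.5 kcal/mol at M06-2X/6-31G(d), 11.3 kcal/mol at PBE0-D3(BJ)/def2-SVP, 11.1 kcal/mol at ωB97X-D/def2-TZVP and 11.0 kcal/mol at ωB97M-V/def2-TZVP.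

B: Each of those stands beside the level that produced the geometries. What does each change amount to?

A: In electronic energy in the gas phase, the change from B3LYP-D3(BJ)/def2-SVP to M06-2X/6-31G(d)//B3LYP-D3(BJ)/def2-SVP raises the barrier, counted from the reactant at its lowest located minimum, by 3.0 kcal/mol. Next, in electronic energy in the gas phase, the change from B3LYP-D3(BJ)/def2-SVP to PBE0-D3(BJ)/def2-SVP//B3LYP-D3(BJ)/def2-SVP raises the barrier, counted from the reactant at its lowest located minimum, by 3.8 kcal/mol. Then, in electronic energy in the gas phase, the change from B3LYP-D3(BJ)/def2-SVP to ωB97X-D/def2-TZVP//B3LYP-D3(BJ)/def2-SVP raises the barrier, counted from the reactant at its lowest located minimum, by 3.6 kcal/mol.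

B: And where does the step lead?

A: The step has a reaction energy of -33.8 kcal/mol at ωB97M-V/def2-TZVP//B3LYP-D3(BJ)/def2-SVP in the gas phase, in electronic energy, between the minima at the two ends of the path. It shows a reaction energy of -32.5 kcal/mol at B3LYP-D3(BJ)/def2-SVP in the gas phase, in electronic energy, between the minima at the two ends of the path.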